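`CCC[CH2:7][CH2:9][O:3][C:4](SC)=[S:6]`

H7-S6, H7-C7 and C9-O3: those are the bonds to make and break in `CCC[CH2:7][CH2:9][O:3][C:4](SC)=[S:6]>>CCC[CH:7]=[CH2:9].CS[C:4](=[O:3])[SH:6]`. As drawn, from left to right, this step is a Chugaev elimination.

Start with the reactant, `CCC[CH2:7][CH2:9][O:3][C:4](=[S:6])SC`, a neutral molecule with no ring in it. It has an unbranched five-carbon chain ending in C9, a methylene carbon bonded to O3. O3 links that chain to C4, the thiocarbonyl carbon. C4 has three neighbours: S6 through a double bond, O3 through a single bond, and the sulfur of a methylthio group through a single bond. That methylthio group is carried across unchanged. Next along the chain from C9 sits C7, also a methylene carbon, bearing H7, a second hydrogen and a propyl group.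

The hydrogen that has to travel is H7, and its new partner is S6, the sulfur of the thiocarbonyl group. H7-C7 breaks and H7-S6 forms. On the other side of the chain, C9-O3 breaks, which cuts the chain away from the oxygen. Going round H7, S6, C4, O3, C9 and C7 and back to H7 gives six atoms, and at the saddle point these reacting atoms form a ring of six.

Two molecules come out. In `[CH2:9]=[CH:7]CCC`, a terminal alkene, C7-C9 rises to a double bond; C7 now bears the propyl group and one hydrogen, and C9 bears two hydrogens. In `CS[C:4](=[O:3])[SH:6]`, O3-C4 rises to a double bond and C4-S6 drops to a single bond, leaving S6 bearing the former H7.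

Electronic energies in the gas phase, barriers from the reactant at its lowest located minimum; both levels on geometries from B3LYP-D3(BJ)/def2-SVP. The barrier of this step: 38.8 kcal/mol at B3LYP-D3(BJ)/def2-SVP; 44.8 kcal/mol at ωB97M-V/def2-TZVP; the move, +6.0 kcal/mol. Of its class 94 steps are computed alike: for them that move has a median of +6.1 kcal/mol, and eight of ten lie between +5.3 kcal/mol and +7.6 kcal/mol: this step lies inside that span. A next step of this class computed alike: its barrier at B3LYP-D3(BJ)/def2-SVP plus the class's median, give or take 1.5 kcal/mol, is what to expect at ωB97M-V/def2-TZVP: it held in eight of ten or more of these steps. This step's own sum, 44.9 kcal/mol, misses its barrier at ωB97M-V/def2-TZVP by 0.1 kcal/mol: within the allowance; taken as it is, the barrier at B3LYP-D3(BJ)/def2-SVP misses that at ωB97M-V/def2-TZVP by 6.0 kcal/mol; this step is one of the 94 steps counted.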